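Two bonds form and two break in `C[CH2:8][OH:9].c1cc([C:3](C2CC2)=[O:1])co1>>C[CH:8]=[O:9].c1cc([C@H:3](C2CC2)[OH:1])co1`: H8-C3 and H9-O1 form, while H8-C8 and O9-H9 break.

The step drawn here, read from left to right, is an uncatalysed transfer of two hydrogens from an alcohol to a carbonyl group.

Read the two partners atom by atom. In `C[CH2:8][OH:9]`, H8 sits on C8 and H9 sits on O9. In `[O:1]=[C:3](c1ccoc1)C1CC1`, C3 carries a three-membered carbon ring and a five-membered ring with one oxygen, and O1 is the carbonyl oxygen on C3. The drawn products show the rest: C8-O9 rises to a double bond, and C3-O1 drops to a single bond.

The saddle point of this step and the minima on both sides were optimised at one level, B3LYP-D3(BJ)/def2-SVP. Every other level in this account is a single point on those geometries. How high is the barrier, and how far does its number differ from level to level?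

The answer starts at the level of the geometries. The level is B3LYP-D3(BJ)/def2-SVP in the gas phase, the energies are given in electronic energy and a barrier is counted from the separated molecules, unless something else is named. The calculation finds a barrier that comes to 23.2 kcal/mol in electronic energy above the separated molecules at B3LYP-D3(BJ)/def2-SVP in the gas phase.

What do the other three levels give for the same saddle point? The second of them yields a barrier that comes to 33.5 kcal/mol in electronic energy above the separated molecules at B3LYP/6-31G(d)//B3LYP-D3(BJ)/def2-SVP in the gas phase. The third brings a barrier that comes to 20.8 kcal/mol in electronic energy above the separated molecules at PBE0-D3(BJ)/def2-SVP//B3LYP-D3(BJ)/def2-SVP in the gas phase. The fourth comes out with a barrier that comes to 30.9 kcal/mol in electronic energy above the separated molecules at ωB97X-D/6-311+G(d,p)//B3LYP-D3(BJ)/def2-SVP in the gas phase.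

That settles the barriers, and the two ends of the step remain. What separates the molecules on the left of the arrow from those on the right? The geometry's own level has a 9.7 kcal/mol reaction energy in electronic energy between the separate, relaxed molecules of the two sides at B3LYP-D3(BJ)/def2-SVP in the gas phase. The second level has an 11.7 kcal/mol reaction energy in electronic energy between the separate, relaxed molecules of the two sides at B3LYP/6-31G(d)//B3LYP-D3(BJ)/def2-SVP in the gas phase. The third shows a 9.5 kcal/mol reaction energy in electronic energy between the separate, relaxed molecules of the two sides at PBE0-D3(BJ)/def2-SVP//B3LYP-D3(BJ)/def2-SVP in the gas phase. The fourth shows an 8.3 kcal/mol reaction energy in electronic energy between the separate, relaxed molecules of the two sides at ωB97X-D/6-311+G(d,p)//B3LYP-D3(BJ)/def2-SVP in the gas phase.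

One question is left, and it returns to the saddle point. How far does each barrier lie from the one at the level of the geometries, taking the levels in the same order?

From B3LYP-D3(BJ)/def2-SVP to B3LYP/6-31G(d)//B3LYP-D3(BJ)/def2-SVP the barrier, counted from the separated molecules, rises by 10.3 kcal/mol; both barriers are in electronic energy in the gas phase.

Then, from B3LYP-D3(BJ)/def2-SVP to PBE0-D3(BJ)/def2-SVP//B3LYP-D3(BJ)/def2-SVP the barrier, counted from the separated molecules, falls by 2.4 kcal/mol; both barriers are in electronic energy in the gas phase.

And then, from B3LYP-D3(BJ)/def2-SVP to ωB97X-D/6-311+G(d,p)//B3LYP-D3(BJ)/def2-SVP the barrier, counted from the separated molecules, rises by 7.7 kcal/mol; both barriers are in electronic energy in the gas phase.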